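I start from the drawing: `O=C1CC/[N+:1](=[CH:6]/C2CC2)[N-:7]1.N#CC[N:9]=[CH2:3]>>N#CC[N:9]1[C@H:6](C2CC2)[N:1]2CCC(=O)[N:7]2[CH2:3]1`. I take the left partner first, `O=C1CC/[N+:1](=[CH:6]/C2CC2)[N-:7]1`. N1 holds the positive charge and N7 the negative charge. N1 and N7 are bonded to each other, and both sit in a ring. The carbonyl carbon of that ring is bonded directly to N7. Two methylene groups lead from N1 round to the same carbonyl carbon. C6 is double-bonded to N1 and carries a cyclopropyl group and one hydrogen. So C6, N1 and N7 make up the dipole, with N1 as its middle atom.

Now the other partner, `N#CC[N:9]=[CH2:3]`. N9 carries a cyanomethyl group. N9 is double-bonded to C3, and C3 is a methylene end.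

The step drawn here, read from left to right, is a 1,3-dipolar cycloaddition of an azomethine imine to an imine.

I read the changes off the product, `N#CC[N:9]1[C@H:6](C2CC2)[N:1]2CCC(=O)[N:7]2[CH2:3]1`. C6 is joined to N9. N7 is joined to C3. So two bonds form, C6-N9 and N7-C3. C6-N1 drops to a single bond. N9-C3 drops to a single bond as well. The cyclopropyl group stays on C6, the cyanomethyl group stays on N9, and the old ring stays on N1 and N7. The transition state in the calculation has the exo shape.

I fix my terms now: unless something else is named, an energy here is an electronic energy at B3LYP-D3(BJ)/def2-SVP in the gas phase and a barrier is counted from the complex of the two partners. One more convention: charges are IAO charges and bond orders are Wiberg bond orders in the IAO basis.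

Where on the path does the transition state lie?
The transition state comes at 56% of the stretch of the path in which the bonds change.

How high is the barrier?
The calculation gives a 21.3 kcal/mol barrier at B3LYP-D3(BJ)/def2-SVP in the gas phase, in electronic energy, above the complex of the two partners, and beside it stands a 22.5 kcal/mol barrier at ωB97M-V/def2-TZVP//B3LYP-D3(BJ)/def2-SVP in the gas phase, in electronic energy, above the complex of the two partners.

How far have the two forming bonds come at the transition state?
The two forming bonds have made 43% of their change in bond order at the transition state, on average: by that measure (under 40% early, over 60% late) it is central; where it lies on the way, in per cent of the stretch, is another measure.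

Along the path the bonds change in one stage.

Now I look at C6-N9 and N7-C3 at the transition state itself. 56% into the stretch of the path in which the bonds change, the electronic energy at B3LYP-D3(BJ)/def2-SVP in the gas phase stands at 21.3 kcal/mol above the complex of the two partners; C6-N9 is 2.11 Å long (bond order 0.39), N7-C3 is 1.98 Å long (0.47).

Next I take C6-N9 and N7-C3 once more. 99% into that stretch the energy stands at -6.2 kcal/mol; C6-N9 is 1.55 Å long (bond order 0.91), N7-C3 is 1.51 Å long (0.93).

The point at 99% of that stretch is not the path's end: its energy stands 12.6 kcal/mol above the minimum at the product end of the path. For the whole step the calculation gives a reaction energy of -18.8 kcal/mol at B3LYP-D3(BJ)/def2-SVP in the gas phase, in electronic energy, between the minima at the two ends of the path.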